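What is the barrier for this ring to lose carbon dioxide, given that several different numbers could be quoted for it?

Let us start with what the drawing shows: `CC(C)[n:9]1[n:2][c:1](C)[o:7][c:5]1=O>>CC(C)[N-:9][N+:2]#[C:1]C.O=[C:5]=[O:7]`. An isopropyl group sits on N9, a methyl group sits on C1, and C5 carries a carbonyl oxygen. N2 links N9 to C1, while O7 and C5 complete the path back round, so the ring has five atoms. Two bonds break, C1-O7 and N9-C5, and C5 departs with O7 and the carbonyl oxygen as carbon dioxide. As drawn, from left to right, this step is a loss of carbon dioxide from a 1,3,4-oxadiazol-2(3H)-one to a nitrile imine.

Before any numbers, try to reason from the structures, as the forecaster did. The forecaster reasoned that opening the ring would sacrifice its stabilization, while new pi bonds would be only partly built at the transition state. For the overall step, carbon dioxide should be an exceptionally stable product, but the nitrile imine should be a high-energy, reactive dipole. The forecaster judged the ring to be a stable heterocycle. The forecaster concluded that the step should be uphill in electronic energy.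

Now for your question. One saddle point can be quoted as several numbers, all of them correct, so we will take them one at a time. First, the convention: what follows is electronic energy at ωB97M-V/def2-TZVP on geometries from B3LYP-D3(BJ)/def2-SVP in the gas phase wherever nothing else is named, with each barrier counted from the reactant at its lowest located minimum. On that footing, the calculation arrives at a 59.9 kcal/mol barrier in electronic energy above the reactant at its lowest located minimum at ωB97M-V/def2-TZVP//B3LYP-D3(BJ)/def2-SVP in the gas phase. The blind forecast of 39.0 kcal/mol for the barrier in electronic energy above the reactant at its lowest located minimum at ωB97M-V/def2-TZVP//B3LYP-D3(BJ)/def2-SVP in the gas phase came out 20.9 kcal/mol too low.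

The count can also start from the minimum at the reactant end of the path, and this starting point gives a 59.9 kcal/mol barrier in electronic energy above the minimum at the reactant end of the path at ωB97M-V/def2-TZVP//B3LYP-D3(BJ)/def2-SVP in the gas phase.

Next comes the level of theory: on the geometries optimised at B3LYP-D3(BJ)/def2-SVP, the saddle point's and those of the minima on both sides, the barrier in electronic energy above the reactant at its lowest located minimum in the gas phase comes to 54.9 kcal/mol at B3LYP-D3(BJ)/def2-SVP, 52.1 kcal/mol at B3LYP-D3(BJ)/def2-TZVP, 60.6 kcal/mol at PBE0-D3(BJ)/def2-SVP, 59.1 kcal/mol at ωB97X-D/def2-TZVP and 59.9 kcal/mol at ωB97M-V/def2-TZVP. Take the geometry's own level as the reference for each comparison. Then going from B3LYP-D3(BJ)/def2-SVP to B3LYP-D3(BJ)/def2-TZVP//B3LYP-D3(BJ)/def2-SVP, in electronic energy in the gas phase, lowers the barrier, counted from the reactant at its lowest located minimum, by 2.8 kcal/mol. Changing the functional at the same basis set, going from B3LYP-D3(BJ)/def2-SVP to PBE0-D3(BJ)/def2-SVP//B3LYP-D3(BJ)/def2-SVP, in electronic energy in the gas phase, raises the barrier, counted from the reactant at its lowest located minimum, by 5.7 kcal/mol. The third comparison is this one: going from B3LYP-D3(BJ)/def2-SVP to ωB97X-D/def2-TZVP//B3LYP-D3(BJ)/def2-SVP, in electronic energy in the gas phase, raises the barrier, counted from the reactant at its lowest located minimum, by 4.2 kcal/mol.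

Continuum solvent models come last: going from the gas phase to a conductor-like polarizable continuum model of acetonitrile at B3LYP-D3(BJ)/def2-SVP, in electronic energy, lowers the barrier, counted from the reactant at its lowest located minimum, by 5.9 kcal/mol, and going from the gas phase to the SMD (solvation model based on density) continuum model of acetonitrile at B3LYP-D3(BJ)/def2-SVP, in electronic energy, lowers the barrier, counted from the reactant at its lowest located minimum, by 5.3 kcal/mol. The other two models complete the survey: going from the gas phase to a conductor-like polarizable continuum model of toluene at B3LYP-D3(BJ)/def2-SVP, in electronic energy, lowers the barrier, counted from the reactant at its lowest located minimum, by 3.1 kcal/mol, and going from the gas phase to the SMD (solvation model based on density) continuum model of toluene at B3LYP-D3(BJ)/def2-SVP, in electronic energy, lowers the barrier, counted from the reactant at its lowest located minimum, by 2.7 kcal/mol.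

Finally, let us see where the step leads. The two sides differ by a 54.4 kcal/mol reaction energy in electronic energy between the separate, relaxed molecules of the two sides at ωB97M-V/def2-TZVP//B3LYP-D3(BJ)/def2-SVP in the gas phase. The blind forecast of 21.0 kcal/mol for the reaction energy in electronic energy between the separate, relaxed molecules of the two sides at ωB97M-V/def2-TZVP//B3LYP-D3(BJ)/def2-SVP in the gas phase came out 33.4 kcal/mol too low. The path's ends show a 50.2 kcal/mol reaction energy in electronic energy between the minima at the two ends of the path at ωB97M-V/def2-TZVP//B3LYP-D3(BJ)/def2-SVP in the gas phase. Beside it stands a 44.1 kcal/mol reaction energy in electronic energy between the minima at the two ends of the path at B3LYP-D3(BJ)/def2-SVP in the gas phase.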